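How high is the barrier for `[CH:3]#[N+:8][NH-:7].C[C:2](Oc1ccccc1)=[CH2:4]>>C[C@:2]1(Oc2ccccc2)[CH:3]=[N:8][NH:7][CH2:4]1`, and what does its transition state look like?

At first sight the forecaster reasoned that the phenoxy group on C2 would make C4 the nucleophilic end of the alkene and leave C2 as the end with partial positive character. Before we follow that thought further, let us read the drawing. The step drawn here, read from left to right, is a 1,3-dipolar cycloaddition of a nitrile imine to an alkene. Partner A is `[CH:3]#[N+:8][NH-:7]`, which bears C3, N7 and N8, and partner B is `[CH2:4]=[C:2](C)Oc1ccccc1`, which bears C2 and C4. In partner A, C3 is bonded to N8 and N8 to N7, with a formal positive charge on N8 and a formal negative charge on N7. In partner B, C2 carries a methyl group and a phenoxy group, and C4 is the methylene end of the double bond. Two bonds form, C3-C2 and N7-C4, the triple bond C3-N8 drops to a double bond, and the double bond C2-C4 drops to a single bond. The product is a ring of five atoms, with C2 now joined to C3 and C4 as well as to its two groups.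

Now back to the forecaster. It reasoned that C3, the electrophilic end of partner A, would prefer to pair with C4. The forecaster judged the drawn pairing to be mismatched, with C3 meeting C2 and the nucleophilic N7 meeting the nucleophilic C4. The forecaster argued that C3 should have a hard approach to C2, because C2 would end up quaternary with its methyl and phenoxy groups. Both effects should add to the barrier. The forecaster inferred that the mismatch would give neither forming bond a decisive electronic head start, so the two should form fairly synchronously. The two groups on C2 should still keep C3-C2 slightly longer than N7-C4 at the open methylene carbon. The forecaster reasoned that an exothermic ring closure without large charge separation would put the transition state roughly midway between reactants and product, at a central position.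

Now let us turn to what the calculation gives, one question at a time. What kind of path is it? In the calculation, the path has a single stage. At the transition state the reacting atoms form a ring of five atoms. How close do the reacting ends stand there? The optimised structure has a C3-C2 distance of 2.28 Å at the transition state. The forecast of 2.30 Å for C3-C2 turned out 0.02 Å too long, which counts as a hit. For the second new bond, the same structure has an N7-C4 distance of 2.38 Å. The forecast of 2.20 Å for N7-C4 turned out 0.18 Å too short. The guess that C3-C2 would be slightly longer than N7-C4 does not hold: C3-C2 is the shorter of the two.

Next, the energy. Unless something else is named, an energy here is an electronic energy at ωB97M-V/def2-TZVP on geometries from B3LYP-D3(BJ)/def2-SVP in the gas phase and a barrier is counted from the complex of the two partners. The first cost to look at is the bending of each partner into that geometry. The electronic distortion energy of partner A at B3LYP-D3(BJ)/def2-SVP in the gas phase, 14.9 kcal/mol, is larger than that of partner B, 8.7 kcal/mol. Set against these costs stands an electronic interaction energy of -14.3 kcal/mol between the two distorted partners at the transition state at B3LYP-D3(BJ)/def2-SVP in the gas phase. For the orbitals between the partners, the gap from the HOMO of partner B to the LUMO of partner A at B3LYP-D3(BJ)/def2-SVP, 5.6 eV, is smaller than the gap from the HOMO of partner A to the LUMO of partner B at B3LYP-D3(BJ)/def2-SVP, 6.1 eV. One height to note is a 9.2 kcal/mol barrier in electronic energy above the separated molecules at B3LYP-D3(BJ)/def2-SVP in the gas phase. The height you asked about is a 19.0 kcal/mol barrier in electronic energy above the complex of the two partners at ωB97M-V/def2-TZVP//B3LYP-D3(BJ)/def2-SVP in the gas phase. The blind forecast of 17.0 kcal/mol for the barrier in electronic energy above the complex of the two partners at ωB97M-V/def2-TZVP//B3LYP-D3(BJ)/def2-SVP in the gas phase turned out 2.0 kcal/mol too low, which counts as a hit. Over the whole step there is a reaction energy that comes to -57.3 kcal/mol in electronic energy between the minima at the two ends of the path at ωB97M-V/def2-TZVP//B3LYP-D3(BJ)/def2-SVP in the gas phase.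

Last comes the look of the transition state, and for that we need bond orders. The charges are IAO charges and the bond orders are of Wiberg's kind, in the IAO basis, at B3LYP-D3(BJ)/def2-SVP. The two new bonds stand at C3-C2 with a bond order of 0.27 at the transition state and N7-C4 with a bond order of 0.26. Inside the partners, the calculation has C3-N8 with a bond order of 2.11, C2-C4 with a bond order of 1.57 and N8-N7 with a bond order of 1.45. The finished ring has a C3-C2 distance of 1.52 Å at the product end of the path and an N7-C4 distance of 1.47 Å. How far along the way to the product does that put the two new bonds? C3-C2 has covered 28% of the way to its product bond order at the transition state, and N7-C4 has covered 25% of the way to its product bond order. On average the two forming bonds stand at 27% of their change in bond order. The blind forecast that the transition state would be central does not hold: the transition state is early.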